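The task: take the reaction `CC(=O)[N:1]1[CH2:8][CH:3]=[C:2]1c1ccc(Br)cc1>>CC(=O)/[N:1]=[C:2](\c1ccc(Br)cc1)[CH:3]=[CH2:8]` and follow it from the structures, along its path, from the reactant end to the product end.

The reactant is a four-membered ring built from one nitrogen and three carbons, with one carbon-carbon double bond inside the ring. N1 carries the acetyl group and is bonded to two ring carbons, C2 and C8. C2 carries the bromophenyl group and is joined to C3 by the double bond. C3 holds one hydrogen, and C8 is a methylene carbon between C3 and N1. The ring atoms N1, C2, C3 and C8 are the ones to watch.

On the right of the arrow stands an open chain. Both sides hold the same atoms. The acetyl group still stands on N1, and the bromophenyl group still stands on C2. N1 is now double-bonded to C2, and C3 is double-bonded to C8, a terminal methylene end. The carbon-bromine bond is drawn alike on both sides of the arrow.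

Reading the two sides against each other, N1-C8 breaks. N1-C2 rises to a double bond, C3-C8 rises to a double bond, and C2-C3 drops to a single bond.

As drawn, from left to right, this step is a ring opening of N-acyl-2-azetines to N-acyl-1-azadienes.

The path has a single stage. Unless the sentence names something else, read every energy as electronic energy at B3LYP-D3(BJ)/def2-SVP in the gas phase and every barrier as measured from the minimum at the reactant end of the path. Throughout, the bond orders are of Wiberg's kind, in the IAO basis and the charges are IAO charges.

The atoms to look at are N1 and C8: 7% into the stretch of the path in which the bonds change, the electronic energy at B3LYP-D3(BJ)/def2-SVP in the gas phase stands at 14.6 kcal/mol above the minimum at the reactant end of the path; N1-C8 is 1.66 Å long (bond order 0.90).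

Where does the transition state lie? The transition state is reached at 57% of the stretch of the path in which the bonds change. The climb to it comes out as a 35.8 kcal/mol barrier in electronic energy above the minimum at the reactant end of the path at B3LYP-D3(BJ)/def2-SVP in the gas phase. Beside it stands a 37.7 kcal/mol barrier in electronic energy above the minimum at the reactant end of the path at ωB97M-V/def2-TZVP//B3LYP-D3(BJ)/def2-SVP in the gas phase.

What are the length and the bond order of N1-C8 at the transition state? 57% into the stretch of the path in which the bonds change, the electronic energy at B3LYP-D3(BJ)/def2-SVP in the gas phase stands at 35.8 kcal/mol above the minimum at the reactant end of the path; N1-C8 is 2.04 Å long (bond order 0.55).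

How far has N1-C8 come on its way at that point? Early or late is judged here by the bond order: the breaking bond has come 48% of its way at the transition state (early under 40%, late over 60%), which makes it central; the place on the way, in per cent of the stretch, is a second measure.

Where on the path does N1-C8 pass the midpoint of its change? N1-C8 has made half of its change by 58% of the stretch of the path in which the bonds change.

N1 and C8 are then the atoms to look at once more: 95% into the stretch of the path in which the bonds change, the electronic energy at B3LYP-D3(BJ)/def2-SVP in the gas phase stands at 22.6 kcal/mol above the minimum at the reactant end of the path; N1-C8 is 2.30 Å long (bond order 0.15).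

From the point at 95% of that stretch the energy has 29.3 kcal/mol yet to fall to the minimum at the product end of the path. The step has a reaction energy of -6.7 kcal/mol in electronic energy between the minima at the two ends of the path at B3LYP-D3(BJ)/def2-SVP in the gas phase.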